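In `C[C@H]1[C@H:3](C)[NH+:7]1[O-:1]` the nitrogen N7 is part of a three-membered ring with two carbons, each of which carries a methyl group and a hydrogen. N7 bears a formal positive charge, the hydrogen H7 and the oxygen O1, which bears the formal negative charge. C3 is one of the two ring carbons, bonded directly to N7.

What has to happen to reach `CC([CH2:3]C)[N:7]=[O:1]`? The ring opens: C3-N7 breaks. H7 leaves the nitrogen, so N7-H7 breaks, and it arrives at the neighbouring carbon, where C3-H7 forms. C3 ends as a methylene carbon of an open chain. The formal charges vanish, and N7-O1 rises to a double bond. The other ring carbon keeps its bond to N7 throughout.

Which atoms hold together at the saddle point? C3, N7 and H7 form a ring of three reacting atoms there, and N7-O1 lies outside that ring.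

How high is the barrier of this hydrogen shift with ring opening, and how does the number depend on the level chosen for the energy? A convention is needed before any energy is named: barriers are counted from the minimum at the reactant end of the path; unless something else is named they are given in electronic energy, in the gas phase, at B3LYP-D3(BJ)/def2-SVP. The saddle point and the two minima were optimised at that level, and the remaining levels are single points on those structures.

What is the height at the geometry's own level, and what is released? The optimisation yields a barrier in electronic energy above the minimum at the reactant end of the path at B3LYP-D3(BJ)/def2-SVP in the gas phase that comes to 16.2 kcal/mol. The step ends with a reaction energy in electronic energy between the minima at the two ends of the path at B3LYP-D3(BJ)/def2-SVP in the gas phase that comes to -26.4 kcal/mol.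

What remains when the dispersion term is left out? The single points give a barrier in electronic energy above the minimum at the reactant end of the path at B3LYP/def2-SVP//B3LYP-D3(BJ)/def2-SVP in the gas phase that comes to 16.3 kcal/mol. As for the term itself, at B3LYP-D3(BJ)/def2-SVP, in electronic energy, the D3(BJ) dispersion term moves the barrier, counted from the minimum at the reactant end of the path, by 0.1 kcal/mol, which counts as about the same.

What does the next level say? Here the calculation finds a barrier in electronic energy above the minimum at the reactant end of the path at M06-2X/def2-TZVP//B3LYP-D3(BJ)/def2-SVP in the gas phase that comes to 27.7 kcal/mol. Against the geometry's own level, in electronic energy in the gas phase, the change from B3LYP-D3(BJ)/def2-SVP to M06-2X/def2-TZVP//B3LYP-D3(BJ)/def2-SVP raises the barrier, counted from the minimum at the reactant end of the path, by 11.4 kcal/mol. For the two ends of the path this level has a reaction energy in electronic energy between the minima at the two ends of the path at M06-2X/def2-TZVP//B3LYP-D3(BJ)/def2-SVP in the gas phase that comes to -22.3 kcal/mol.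

And the last level? It comes out with a barrier in electronic energy above the minimum at the reactant end of the path at ωB97M-V/def2-TZVP//B3LYP-D3(BJ)/def2-SVP in the gas phase that comes to 25.3 kcal/mol, and with a reaction energy in electronic energy between the minima at the two ends of the path at ωB97M-V/def2-TZVP//B3LYP-D3(BJ)/def2-SVP in the gas phase that comes to -25.2 kcal/mol. For the barrier, in electronic energy in the gas phase, the change from B3LYP-D3(BJ)/def2-SVP to ωB97M-V/def2-TZVP//B3LYP-D3(BJ)/def2-SVP raises the barrier, counted from the minimum at the reactant end of the path, by 9.0 kcal/mol.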